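`CO[C:5]1=[N:2][C@H:4](C2OCCO2)[CH2:6]1>>CO[C:5](/[N:2]=[CH:4]/C1OCCO1)=[CH2:6]`

`CO[C:5]1=[N:2][C@H:4](OC(C)(C)C)[CH2:6]1>>CO[C:5](/[N:2]=[CH:4]/OC(C)(C)C)=[CH2:6]`

The pair shown is made of two reactions of a single class: from left to right as drawn, a four-electron ring opening of a 1-azetine each time.

The 1,3-dioxolan-2-yl member and the tert-butoxy member share their core. On the left-hand side of each stands a four-membered ring of N2, C4, C5 and C6, with a methoxy group on C5, a double bond between C5 and N2, and C6 as a ring methylene. On the right-hand side of each the ring is gone and an open chain stands in its place: C6 is a methylene end on C5, and N2 links C5 to C4. The C6-C4 bond breaks. C6-C5 rises to a double bond, N2-C4 rises to a double bond, and C5-N2 drops to a single bond. The one group that is changed sits directly on C4, an atom whose bonds change, on both sides of the arrow. In the 1,3-dioxolan-2-yl member, C4 carries a five-membered ring with two oxygens, joined through the carbon between those oxygens. In the tert-butoxy member, C4 carries an oxygen that bears a tert-butyl group. On the left-hand side C4 is a ring carbon; on the right-hand side it is the carbon end of the N2-C4 double bond.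

Only the medium changes; the reaction energies stay electronic and at B3LYP-D3(BJ)/def2-SVP; a difference of 1.0 kcal/mol or less is too close to call; above that, the lower reaction energy is the more negative or less positive one; right-hand side less left-hand side, taken between the reactant and the product, each at its lowest located minimum: that is either member's reaction energy; the same structures, those optimised in the gas phase, are used in both media.

The 1,3-dioxolan-2-yl member has a reaction energy of 4.5 kcal/mol in the gas phase, the tert-butoxy member one of -10.3 kcal/mol: a difference of 14.8 kcal/mol, and the tert-butoxy member lies lower.

In a conductor-like polarizable continuum model of acetonitrile, 4.5 kcal/mol is computed as the reaction energy of the 1,3-dioxolan-2-yl member, -9.2 kcal/mol as that of the tert-butoxy member: a difference of 13.7 kcal/mol, and the tert-butoxy member lies lower.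

The tert-butoxy member's reaction energy less the 1,3-dioxolan-2-yl member's equals the energy of an exchange on paper, in which the tert-butoxy member's reaction runs forwards and the 1,3-dioxolan-2-yl member's backwards.

On going from the gas phase to the conductor-like model of acetonitrile the reaction energy of the 1,3-dioxolan-2-yl member shifts by 0.0 kcal/mol, the one of the tert-butoxy member by +1.1 kcal/mol; the difference was -14.8 kcal/mol and becomes -13.7 kcal/mol: a change of 1.1 kcal/mol.

From 264 reactions of this class 313 pairs were formed and counted: this change of medium shifts a reaction energy by 0.9 kcal/mol and the difference within a pair by 0.4 kcal/mol, median sizes; in eight pairs out of ten the difference changes by at most 0.8 kcal/mol; 232 pairs can be ranked in the gas phase, and in the conductor-like model of acetonitrile the ranking is unchanged in 218, reversed in none and lost, as too close, in 14; this pair was itself counted.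

In the case of one more pair from this class, the difference in the gas phase is kept as the estimate in the conductor-like model of acetonitrile, with 0.8 kcal/mol either way covering eight cases out of ten; in 218 of the 232 ranked pairs the lower member stays the same; one reaction energy alone shifts by 0.9 kcal/mol in the median, at least double the 0.4 kcal/mol of a difference; whether the continuum model is right in itself, these counts do not say.

This pair's own difference changes by 1.1 kcal/mol between the two settings, outside the rule's 0.8 kcal/mol; the ranking is the same both times: the tert-butoxy member lies lower in the gas phase and in the conductor-like model of acetonitrile.

How often such an estimate holds was counted on some computed cases of the class; for further cases it may hold less often.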